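Notes on a one-group swap, read off the drawing first. Methyl member: `C/[N+:3]([CH2-:8])=[CH:2]\C.C/[CH:9]=[CH:1]/OC(F)(F)F>>C[N:3]1[CH2:8][C@@H:1](OC(F)(F)F)[C@H:9](C)[C@H:2]1C`. Its dipole is `C/[N+:3]([CH2-:8])=[CH:2]\C`: N3 sits in the middle and bears a methyl group, C8 is a bare methylene end, and C2 carries a methyl group. The alkene `C/[CH:9]=[CH:1]/OC(F)(F)F` has a methyl group on C9 and the trifluoromethoxy group on C1. The acetyl member swaps only the group on C2. Its dipole is `C/[N+:3]([CH2-:8])=[CH:2]\[C:4](C)=O`, with C4, the carbonyl carbon of the acetyl group, bonded to C2. The changed group sits directly on a reacting atom. Two bonds form, C2-C9 and C8-C1, and a ring of five atoms closes.

From these structures the forecaster reasoned that acetyl would make C2 an electrophilic site, a premise that is probably mistaken, since acetyl makes C2 enolate-like and leaves C8 as the more electrophilic end. On that premise it reasoned that both ends would be charge-matched, with C8 donating into C1 and C9 donating into C2. With methyl on C2 the forecaster expected two donor carbons to meet at the C2-C9 contact with no acceptor to receive the charge. The forecaster judged that this mismatch would raise the barrier of the methyl member. The forecaster concluded that the acetyl member would have the lower barrier. It also guessed the size of that gap.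

Unless something else is named, an energy here is an electronic energy at ωB97M-V/def2-TZVP on geometries from B3LYP-D3(BJ)/def2-SVP in the gas phase and a barrier is counted from the separated molecules. On the direction, the blind forecast that the acetyl member would have the lower barrier does not hold: the barrier in electronic energy above the separated molecules at ωB97M-V/def2-TZVP//B3LYP-D3(BJ)/def2-SVP in the gas phase for the methyl member, -3.5 kcal/mol, is lower than that for the acetyl member, 4.7 kcal/mol. The blind forecast of 3.0 kcal/mol for the gap by which the acetyl member would lie below the other, both barriers taken in electronic energy above the separated molecules at ωB97M-V/def2-TZVP//B3LYP-D3(BJ)/def2-SVP in the gas phase, came out 11.2 kcal/mol too large. Put as one step from methyl to acetyl, the barrier in electronic energy above the separated molecules at ωB97M-V/def2-TZVP//B3LYP-D3(BJ)/def2-SVP in the gas phase of the acetyl member lies 8.2 kcal/mol above that of the methyl member.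

Now the two transition states. Bond orders are Wiberg bond orders in the IAO basis and charges are IAO charges, at B3LYP-D3(BJ)/def2-SVP. The swap sits on C2. The bond to look at now is C2-C9. C2-C9 at the transition state of the methyl member, 2.57 Å, is longer than that bond at the transition state of the acetyl member, 2.51 Å. The other new bond is C8-C1, at the methylene end. C8-C1 at the transition state of the methyl member, 2.51 Å, is longer than that bond at the transition state of the acetyl member, 2.22 Å. Inside the methyl member, at the transition state of the methyl member, C8-C1 and C2-C9 are about equally far along. Inside the acetyl member, C8-C1 at the transition state of the acetyl member, 2.22 Å, is shorter than C2-C9, 2.51 Å. The transition state is early in both members. For where the step ends, the reaction energy in electronic energy between the separate, relaxed molecules of the two sides at ωB97M-V/def2-TZVP//B3LYP-D3(BJ)/def2-SVP in the gas phase for the acetyl member, -62.8 kcal/mol, is higher than that for the methyl member, -80.4 kcal/mol.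

Back at the transition states, the reacting carbons get a look, C2 to begin with. The charge on C2 at the transition state of the methyl member, -0.14 e, is more positive than that at the transition state of the acetyl member, -0.18 e. On the alkene side, the two members are about the same in the charge on C9 and the charge on C1, all at the transition state. At the methylene end, the charge on C8 at the transition state of the acetyl member, -0.19 e, is more positive than that at the transition state of the methyl member, -0.31 e. Does the charge on C8 at the transition state go along with the barrier here?

In this pair the lower barrier in electronic energy above the separated molecules at ωB97M-V/def2-TZVP//B3LYP-D3(BJ)/def2-SVP in the gas phase goes with the more negative charge on C8 at the transition state.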